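The groups first: in `N#CC/[CH:9]=[CH:3]\[O:8][CH2:4][C:1]#[CH:6]>>N#CC[C@H:9]([CH:6]=[C:1]=[CH2:4])[CH:3]=[O:8]`, C9 carries a cyanomethyl group and is joined by a double bond to C3, and C3 bears the ether oxygen O8. On the far side of O8 sits the methylene carbon C4. C4 is joined to C1, the inner carbon of a terminal alkyne whose outer carbon is C6. The step drawn here, read from left to right, is a propargyl Claisen-type [3,3]-sigmatropic rearrangement to an allene.

On the drawing, the step forms C9-C6 and breaks O8-C4. C3-O8 rises to a double bond and C9-C3 drops to a single bond. C4-C1 rises to a double bond, and C1-C6 ends up as the other double bond of the allene. C3 becomes an aldehyde carbon, and it stays on C9. The ring at the transition state holds six atoms: C9, C3, O8, C4, C1 and C6.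

From the structures the forecaster reasoned that electrons would shift around the ring in a single motion, with one transition state and no intermediate. The forecaster reasoned that the barrier should lie near that of simple aliphatic vinyl ethers. It argued that the alkyne would not lower the barrier, since bending it toward an allene would cost energy. The cyanomethyl group was thought to give no strong stabilization. The forecaster reasoned that the weaker bond O8-C4 would change before C9-C6 developed. It judged that turning an enol ether into a carbonyl would make the step nearly thermoneutral to moderately exothermic, so the transition state should sit central.

Now to the calculation. Energies are given in electronic energy at B3LYP-D3(BJ)/def2-SVP in the gas phase, unless something else is named, and a barrier is counted from the minimum at the reactant end of the path. By bond order is meant the Wiberg bond order in the IAO basis.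

Look at C9-C6 and O8-C4: 3% into the stretch of the path in which the bonds change, the electronic energy at B3LYP-D3(BJ)/def2-SVP in the gas phase stands at 15.3 kcal/mol above the minimum at the reactant end of the path; C9-C6 is 2.63 Å long (bond order 0.05), O8-C4 is 1.49 Å long (0.86).

Where does the transition state lie? The transition state comes at 37% of the stretch of the path in which the bonds change. The blind forecast that the transition state would be central does not hold: the two forming and breaking bonds have made 39% of their change in bond order at the transition state, on average: by that measure (under 40% early, over 60% late) it is early; where it lies on the way, in per cent of the stretch, is another measure.

How high is the pass? The calculation gives a barrier in electronic energy above the minimum at the reactant end of the path at ωB97M-V/def2-TZVP//B3LYP-D3(BJ)/def2-SVP in the gas phase that comes to 31.2 kcal/mol. Beside it stands a barrier in electronic energy above the minimum at the reactant end of the path at B3LYP-D3(BJ)/def2-SVP in the gas phase that comes to 26.3 kcal/mol. The blind forecast of 29.0 kcal/mol for the barrier in electronic energy above the minimum at the reactant end of the path at B3LYP-D3(BJ)/def2-SVP in the gas phase came out 2.7 kcal/mol too high.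

Do C9-C6 and O8-C4 change together or one after the other? The blind forecast that O8-C4 would change before C9-C6 along the path stays open: the calculation does not settle it. As for the shape of the path, the forecast that the path would run in one stage holds: the path runs in one stage.

Then look again at C9-C6 and O8-C4: 75% into the stretch of the path in which the bonds change, the electronic energy at B3LYP-D3(BJ)/def2-SVP in the gas phase stands at 7.8 kcal/mol above the minimum at the reactant end of the path; C9-C6 is 1.83 Å long (bond order 0.76), O8-C4 is 2.21 Å long (0.11).

The point at 75% of that stretch is not the path's end: its energy stands 32.9 kcal/mol above the minimum at the product end of the path. The step has a -25.1 kcal/mol reaction energy in electronic energy between the minima at the two ends of the path at B3LYP-D3(BJ)/def2-SVP in the gas phase.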